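The bonds at stake in `O=[N+]([O-])c1ccc([C:3]#[CH:4])cc1.C[BH:1]C>>C[B:1](C)[C:3](c1ccc([N+](=O)[O-])cc1)=[CH2:4]` are C3-B1 and C4-H1, which form, and B1-H1, which breaks. As drawn, from left to right, this step is a hydroboration of an alkyne by a free monomeric borane, boron and hydrogen adding to one side over four centres. On the left of the drawing, boron carries two methyl groups and H1, while C3 and C4 are joined by a triple bond, with C3 attached to a benzene ring that bears a nitro group at the para position. On the right, boron stands on C3, the carbon that carries the ring, the former H1 stands on C4, and C3-C4 is drawn as a double bond.

This discussion concerns one saddle point and the minima on either side of it, all optimised at B3LYP-D3(BJ)/def2-SVP; every other level is a single point on those geometries. How high does the saddle point lie above the separated molecules, and what is the energy of reaction? How far do those numbers differ from one level to the next?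

What follows is electronic energy at B3LYP-D3(BJ)/def2-SVP in the gas phase, with each barrier counted from the separated molecules, wherever nothing else is named. The optimised saddle point carries a 2.2 kcal/mol barrier at B3LYP-D3(BJ)/def2-SVP in the gas phase, in electronic energy, above the separated molecules. Between the two ends of the step, the calculation finds a reaction energy of -51.7 kcal/mol at B3LYP-D3(BJ)/def2-SVP in the gas phase, in electronic energy, between the separate, relaxed molecules of the two sides.

Two single-point levels remain, sharing one functional and differing in basis set. On the geometries already described, the first of them yields a 3.5 kcal/mol barrier at M06-2X/6-311+G(d,p)//B3LYP-D3(BJ)/def2-SVP in the gas phase, in electronic energy, above the separated molecules. For the reaction, the same single points yield a reaction energy of -48.8 kcal/mol at M06-2X/6-311+G(d,p)//B3LYP-D3(BJ)/def2-SVP in the gas phase, in electronic energy, between the separate, relaxed molecules of the two sides. With B3LYP-D3(BJ)/def2-SVP as the reference, M06-2X/6-311+G(d,p)//B3LYP-D3(BJ)/def2-SVP gives a barrier, counted from the separated molecules, that is 1.3 kcal/mol higher, in electronic energy in the gas phase.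

The remaining level changes the basis set and keeps those geometries. Its single point on the saddle point yields a 3.8 kcal/mol barrier at M06-2X/def2-TZVP//B3LYP-D3(BJ)/def2-SVP in the gas phase, in electronic energy, above the separated molecules. For the two ends of the step, it yields a reaction energy of -47.5 kcal/mol at M06-2X/def2-TZVP//B3LYP-D3(BJ)/def2-SVP in the gas phase, in electronic energy, between the separate, relaxed molecules of the two sides. With B3LYP-D3(BJ)/def2-SVP as the reference, M06-2X/def2-TZVP//B3LYP-D3(BJ)/def2-SVP gives a barrier, counted from the separated molecules, that is 1.6 kcal/mol higher, in electronic energy in the gas phase.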